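`CO/[CH:7]=[CH:8]/[O:1][CH2:3][C:9]#[CH:4]>>CO[C@H:7]([CH:4]=[C:9]=[CH2:3])[CH:8]=[O:1]`

`CCOC(=O)/[CH:7]=[CH:8]/[O:1][CH2:3][C:9]#[CH:4]>>CCOC(=O)[C@H:7]([CH:4]=[C:9]=[CH2:3])[CH:8]=[O:1]`

As drawn, from left to right, either reaction is a propargyl Claisen-type [3,3]-sigmatropic rearrangement to an allene.

Same in both reactions: the reactant carries a propargyl unit on O1. C3 is a methylene bonded to O1 and to C9, and C9-C4 is a terminal triple bond. O1 sits on C8, and C8 is double-bonded to C7. Reading along the chain gives C7, C8, O1, C3, C9, C4 in a row, in the methoxy member and the ethoxycarbonyl member alike. In both, C7-C4 forms and O1-C3 breaks. The drawing also shifts the bonds in between: C8-O1 rises to a double bond, C7-C8 drops to a single bond, C3-C9 rises to a double bond, and C9-C4 goes from triple to double. The one group that differs sits on C7, an atom that gains a bond in the reaction. The methoxy member has a methoxy group there, attached through its oxygen; the ethoxycarbonyl member has an ethoxycarbonyl group there, attached through its carbonyl carbon. Each product is an aldehyde with C8 as its carbonyl carbon. C7 now carries a hydrogen, the varied group, C8 and C4. C4, C9 and C3 make up the allene, with C3 as its terminal methylene.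

One set of geometries, from B3LYP-D3(BJ)/def2-SVP, serves both levels; which barrier is the lower is said only for gaps over 1.0 kcal/mol; both members' barriers are counted from the reactant at its lowest located minimum; every barrier below is an electronic energy in the gas phase.

At B3LYP-D3(BJ)/def2-SVP the barrier is 23.7 kcal/mol for the methoxy member and 30.2 kcal/mol for the ethoxycarbonyl member; the gap is 6.5 kcal/mol, and the lower barrier is the methoxy member's.

The barriers at B3LYP-D3(BJ)/def2-TZVP are 22.4 kcal/mol for the methoxy member and 29.0 kcal/mol for the ethoxycarbonyl member: the methoxy member has the lower one, by 6.6 kcal/mol.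

The change from B3LYP-D3(BJ)/def2-SVP to B3LYP-D3(BJ)/def2-TZVP moves the methoxy member's barrier by -1.3 kcal/mol and the ethoxycarbonyl member's by -1.2 kcal/mol; the gap between the two, counted as the ethoxycarbonyl member's barrier less the methoxy member's, changes from +6.5 kcal/mol to +6.6 kcal/mol, by 0.1 kcal/mol.

Over 79 counted pairs, made of 54 reactions of this class, the median size of a barrier's move is 1.2 kcal/mol, that of a gap's move 0.3 kcal/mol; 0.4 kcal/mol or less holds for eight of ten gaps; among the 64 pairs with a called gap at B3LYP-D3(BJ)/def2-SVP the order is the same at B3LYP-D3(BJ)/def2-TZVP for 64, the other way round for none and too close to call for none; this pair is one of those counted.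

With a further pair of the class in view, the gap at B3LYP-D3(BJ)/def2-TZVP is usually found within 0.4 kcal/mol of the gap at B3LYP-D3(BJ)/def2-SVP; a barrier by itself moves by 1.2 kcal/mol in the median, at least twice as far as a gap (0.3 kcal/mol); these numbers leave aside how near either level comes to the truth.

Here the gap moves by 0.1 kcal/mol and so lies within the 0.4 kcal/mol that eight of ten keep; and the order stands: the lower barrier is the methoxy member's at B3LYP-D3(BJ)/def2-SVP and at B3LYP-D3(BJ)/def2-TZVP.

How often such an estimate holds was counted on some computed cases of the class; for further cases it may hold less often.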